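`O=c1o[cH:1][c:6](C(F)(F)F)[cH:3][cH:2]1.C[C:4]#[C:8]Br>>C[C:4]1=[C:8](Br)[C@@H:1]2OC(=O)[C@H:2]1[CH:3]=[C:6]2C(F)(F)F`

`O=c1o[cH:1][c:6](C(F)(F)F)[cH:3][cH:2]1.CO[C:8]#[C:4]C>>CO[C:8]1=[C:4](C)[C@@H:2]2C(=O)O[C@H:1]1[C:6](C(F)(F)F)=[CH:3]2`

Taken from left to right as drawn, the one reaction is a Diels-Alder reaction of a 2-pyrone with an alkyne and so is the other.

One swap separates the two structures: the bromo member has a bromine atom on C8 of the alkyne, and the methoxy member has a methoxy group there, joined through its oxygen. Left-hand side, both members: two molecules. One is the pyrone, a six-membered ring in which the ring oxygen stands between the carbonyl carbon and C1. The other is the alkyne, with C4 and C8 as its triple-bonded carbons and a methyl group on C4. Right-hand side, both members: one bicyclic molecule, with C1 and C2 as the bridgeheads and the ring oxygen and carbonyl carbon as one of its bridges.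

New on the right: two bonds, C2-C4 and C1-C8. No connection of the left-hand side is gone; what differs there is the drawn bond order. C4-C8 is triple on the left and double on the right. C3-C6 rises to a double bond. C2-C3 and C6-C1 each drop to a single bond.

Note for later: the swapped group sits directly on an atom whose bonds change. On the left, C8 is one end of the triple bond. On the right, C8 holds the group, the double bond to C4 and the new bond to C1, which puts the group one atom away from C1, the carbon bearing the ring oxygen.

The level B3LYP-D3(BJ)/def2-SVP and the gas phase are common to the four reaction energies; neither kind of energy has structures of its own: structures and harmonic frequencies are those of B3LYP-D3(BJ)/def2-SVP; which member has the lower, that is the more negative, reaction energy is said only for differences above 1.0 kcal/mol; a reaction energy is, for both members, the difference between the separate, relaxed molecules of the two sides, left-hand side subtracted from right-hand side; free energy is meant at 298.15 K, with each molecule as an ideal gas at 1 atm; where two molecules become one, the free motion of two is traded for vibration in one, and the entropy so lost puts the reaction energy in free energy above the electronic one.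

In electronic energy, -43.0 kcal/mol is computed as the reaction energy of the bromo member, -44.3 kcal/mol as that of the methoxy member; the difference comes to 1.3 kcal/mol, and the lower value belongs to the methoxy member.

In free energy the reaction energy of the bromo member is -25.9 kcal/mol and that of the methoxy member -25.3 kcal/mol, 0.6 kcal/mol from each other: no lower member is named.

Subtracting the bromo member's reaction energy from the methoxy member's gives the energy of a formal exchange: the methoxy member's reaction forwards, the bromo member's backwards.

Between electronic energy and free energy the shifts in reaction energy are +17.1 kcal/mol for the bromo member, +19.0 kcal/mol for the methoxy member; that takes the difference from -1.3 kcal/mol to +0.6 kcal/mol: a change of 1.9 kcal/mol.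

For 533 pairs from 315 reactions of the class, the median shift of a reaction energy is 17.9 kcal/mol in size, the median change of a difference 0.6 kcal/mol; eight in ten differences change by 1.9 kcal/mol or less; for the 414 pairs that can be ranked in electronic energy, the ranking in free energy is the same in 359, reversed in 2 and too close to call in 53; this pair was itself counted.

If a further pair from the class is to be judged, no correction is applied: the difference in electronic energy is taken over in free energy, and eight times out of ten that misses by 1.9 kcal/mol or less; the ranking is kept in 359 of 414 ranked pairs; for a single reaction energy the median shift is 17.9 kcal/mol, two times the difference's 0.6 kcal/mol or more; the 1.9 kcal/mol reflects how the differences scatter, not how accurate the harmonic treatment is.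

For this pair the rule is off by 1.9 kcal/mol, a miss within the 1.9 kcal/mol that covers eight pairs in ten; the ranking that can be given in electronic energy, with the methoxy member lower, is too close to call in free energy.

How often such an estimate holds was counted on some computed cases of the class; for further cases it may hold less often.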